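The forecaster's first thought on seeing the structures would be that the two ring carbons should behave nearly alike. The drawn step is `C[C:7]1(C)[N:1]=[N:5][C:3]2(CCCC2)[S:9]1>>C[C:7](C)=[S+:9][C-:3]1CCCC1.[N:1]#[N:5]`. The step drawn here, read from left to right, is a loss of dinitrogen from a 2,5-dihydro-1,3,4-thiadiazole to a reactive thiocarbonyl ylide, which goes on to a thiirane in the Barton-Kellogg olefination.

Reading the left side for my own later use: the drawn ring has five members. Going round it, C7 is joined to N1, N1 is double-bonded to N5, N5 is joined to C3, C3 is joined to S9, and S9 closes back onto C7. C7 carries two methyl groups. C3 is the spiro atom shared with a cyclopentane ring. C7-N1 and N5-C3 break, the two nitrogens leave as triple-bonded dinitrogen, and S9 stays bonded to both carbons, with C7-S9 becoming a double bond as drawn.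

Now the forecast, kept apart from anything computed. The forecaster assumed that nothing beyond these changes would reorganise. It reasoned that the two bonds should therefore go in one concerted event. The forecaster judged that both tertiary ends should stabilise the developing partial charges, and that the step should be close to symmetric. The forecaster expected the spiro cyclopentane at C3 to donate slightly less than the two methyl groups on C7. That should leave N5-C3 marginally shorter than C7-N1 at the transition state, and the gap between them should be small. The forecaster argued that dinitrogen should be an excellent leaving fragment, but it pictured the ylide as a high-energy dipole. Losing a small molecule should add a favourable entropy term. The forecaster concluded that product and reactant should lie at comparable free energy, and that the transition state should be central. The forecaster judged the barrier from the ease of opening it assumed for a ring with alkyl groups on both carbons.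

Now to the calculation, starting with the ring itself. The optimised reactant has C7-N1 at 1.48 Å at the reactant end of the path and N5-C3 at 1.48 Å. Is there a proper saddle point on the way out? The calculation locates one with a single imaginary frequency of 293i cm-1, and the path runs in one stage.

How far have the two ends stretched there? The first bond to check is C7-N1 at 2.06 Å at the transition state, and the forecast of 2.18 Å for C7-N1 is 0.12 Å longer than the calculated value and counts as a hit. The second is N5-C3 at 2.06 Å. The forecast of 2.12 Å for N5-C3 is 0.06 Å longer than the calculated value and counts as a hit. Setting the pair side by side, C7-N1 at the transition state, 2.06 Å, and N5-C3, 2.06 Å, are about the same.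

Lengths alone leave the electrons out, so bond orders come next. The bond orders are of Wiberg's kind, in the IAO basis and the charges are IAO charges, at B3LYP-D3(BJ)/def2-SVP. The breaking pair shows C7-N1 with a bond order of 0.41 at the transition state and N5-C3 with a bond order of 0.42. Between the nitrogens there is N1-N5 with a bond order of 2.49. On the sulfur side the computed structure has C7-S9 with a bond order of 1.16 and C3-S9 with a bond order of 1.17.

What about the motion across the saddle point? Of the stretching of the two breaking bonds in the imaginary mode, C7-N1 makes up 50%. Following the whole path, along the path C7-N1 and N5-C3 change together. In terms of progress, C7-N1 stands at 59% of its change in bond order at the transition state, and N5-C3 stands at 58% of its change in bond order. The two breaking bonds have made 58% of their change in bond order on average. On the look of the saddle point: the blind forecast that the transition state would be central holds: the saddle point is central.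

Energies last. Unless something else is named, an energy here is a free energy (harmonic, 1 M) at B3LYP-D3(BJ)/def2-TZVP on geometries from B3LYP-D3(BJ)/def2-SVP in the gas phase, and a barrier is counted from the minimum at the reactant end of the path. The step as a whole comes to a reaction energy of -1.0 kcal/mol in free energy (harmonic, 1 M) between the minima at the two ends of the path at B3LYP-D3(BJ)/def2-TZVP//B3LYP-D3(BJ)/def2-SVP in the gas phase. The climb itself comes out as a barrier of 22.2 kcal/mol in free energy (harmonic, 1 M) above the minimum at the reactant end of the path at B3LYP-D3(BJ)/def2-TZVP//B3LYP-D3(BJ)/def2-SVP in the gas phase. The blind forecast of 26.0 kcal/mol for the barrier in free energy (harmonic, 1 M) above the minimum at the reactant end of the path at B3LYP-D3(BJ)/def2-TZVP//B3LYP-D3(BJ)/def2-SVP in the gas phase lies 3.8 kcal/mol over the calculated value.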